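The forecaster could see the structures, the bonds that change, the level and the medium; it could see no number of the calculation. The step it looked at runs like this: `CC[C:6](CC)([CH2:5]C(=O)C(F)(F)F)[S@@:7](C)=[O:4]>>CC[C:6](CC)=[CH:5]C(=O)C(F)(F)F.C[S:7][OH:4]`. As drawn, from left to right, this step is a sulfoxide syn elimination.

Start with what the drawing shows. On the left, the sulfur S7 carries a methyl group and the oxygen O4, and it is joined to C6. C6 bears two ethyl groups. Its neighbour C5 bears H5 and a carbonyl group, and that carbonyl carbon holds a trifluoromethyl group. On the right stand two molecules. One is a ketone with a double bond between C5 and C6. The other is small: a methyl group on S7, O4 on S7, and the former H5 on O4. So H5-O4 forms, while H5-C5 and C6-S7 break.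

The forecaster pictured O4 reaching over to H5 on C5. The forecaster reasoned that the trifluoromethyl ketone would make H5 acidic. That acidity should let O4 draw H5 across readily, and the hydrogen should sit in a nearly even bridge between C5 and O4. The forecaster expected the two ethyl groups on C6 to weaken C6-S7. Those two features should bring the barrier down. The forecaster concluded that the transition state would be central, with bond making and bond breaking about evenly advanced.

Now for the calculated structure. Its transition state has a single imaginary frequency of 1246i cm-1. In that motion, H5-O4 makes up 49% of the stretching of the three forming and breaking bonds in the imaginary mode, and H5-C5 makes up 51% of the stretching of the three forming and breaking bonds in the imaginary mode. C6-S7 makes up 0% of the stretching of the three forming and breaking bonds in the imaginary mode.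

The bridge itself comes next, taken one side at a time. For the hydrogen on C5 the calculation gives H5-C5 measuring 1.11 Å at the reactant end of the path and H5-C5 measuring 1.39 Å at the transition state. The forecast of 1.38 Å for H5-C5 proved 0.01 Å too short, which counts as a hit. On the oxygen side the optimised structure has H5-O4 measuring 1.23 Å. The forecast of 1.28 Å for H5-O4 proved 0.05 Å too long, which counts as a hit. The hydrogen then settles on the oxygen, with H5-O4 measuring 0.98 Å at the product end of the path. The carbon-sulfur bond shows C6-S7 measuring 1.92 Å at the reactant end of the path and C6-S7 measuring 2.22 Å at the transition state.

Lengths give one view of the bonds, and bond orders give another. By bond order is meant the Wiberg bond order in the IAO basis, by charge the IAO charge, at B3LYP-D3(BJ)/def2-SVP. The computed structure has H5-O4 with a bond order of 0.45 at the transition state, H5-C5 with a bond order of 0.41 and C6-S7 with a bond order of 0.55. Between the two carbons of the new alkene it has C5-C6 with a bond order of 1.17. H5-O4 has covered 53% of the way to its product bond order, and H5-C5 has covered 55% of the way to its product bond order. C6-S7 has covered 31% of the way to its product bond order. H5-C5 and H5-O4 are about equally far along at the transition state, and H5-C5 is further along than C6-S7 at the transition state. On average the three forming and breaking bonds stand at 46% of their change in bond order at the transition state. As to the look of the transition state, the blind forecast that the transition state would be central holds: the saddle point is central.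

The sulfur and the oxygen that leave as a unit are worth a glance too. For O4 the calculation holds -0.87 e on O4 at the reactant end of the path and -0.69 e on O4 at the transition state. The sulfur has 1.00 e on S7 at the reactant end of the path and 0.73 e on S7 at the transition state.

Two energies remain, one for the whole step and one for the climb. Here the level is ωB97M-V/def2-TZVP//B3LYP-D3(BJ)/def2-SVP in the gas phase, energies are told in electronic energy and a barrier is measured from the reactant at its lowest located minimum, save where something else is named. Between the two sides of the drawn step stands a reaction energy of 13.3 kcal/mol at ωB97M-V/def2-TZVP//B3LYP-D3(BJ)/def2-SVP in the gas phase, in electronic energy, between the separate, relaxed molecules of the two sides. For the climb itself the calculation has a barrier of 23.8 kcal/mol at ωB97M-V/def2-TZVP//B3LYP-D3(BJ)/def2-SVP in the gas phase, in electronic energy, above the reactant at its lowest located minimum. The blind forecast of 22.0 kcal/mol for the barrier in electronic energy above the reactant at its lowest located minimum at ωB97M-V/def2-TZVP//B3LYP-D3(BJ)/def2-SVP in the gas phase proved 1.8 kcal/mol too low, which counts as a hit.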